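In `C[C:2]1(C)[O:4][CH:8]=[C:6]1c1ccc(F)cc1>>C[C:2](C)=[C:6](c1ccc(F)cc1)[CH:8]=[O:4]` one bond has to break, O4-C2, and none forms. The rest is a shift of bond order around the ring, as drawn. C8-C6 drops to a single bond. O4-C8 rises to a double bond. C6-C2 rises to a double bond. I fix that bookkeeping now and keep it. O4, C2, C6 and C8 make up the ring of the reactant. C2 carries two methyl groups and C8 carries one hydrogen. Once the oxygen has left C2, the ring is open, with an aldehyde at C8 and a carbon-carbon double bond between C6 and C2.

Now the one change. The second reactant is `CCC(=O)C1=COC1(C)C`, and its step is `CCC(=O)[C:6]1=[CH:8][O:4][C:2]1(C)C>>CCC(=O)[C:6]([CH:8]=[O:4])=[C:2](C)C`. The ring is the same and the two methyl groups are the same. What differs is the group on C6: 4-fluorophenyl in `C[C:2]1(C)[O:4][CH:8]=[C:6]1c1ccc(F)cc1`, propanoyl in the other reactant. I place that group carefully. C6 keeps both of its ring bonds as drawn. C6 is bonded to C8 and to C2, and C2 is the atom that gives up the oxygen. The change therefore sits next to an atom that loses a bond.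

I write down what is open. What does the swap do to the barrier? How long is the breaking bond at each transition state? Where does each transition state stand on the path? Where does each step end? What charge sits on the two atoms that part?

The barrier comes next. Unless the sentence names something else, read every energy as electronic energy at ωB97M-V/def2-TZVP on geometries from B3LYP-D3(BJ)/def2-SVP in the gas phase and every barrier as measured from the reactant at its lowest located minimum. In the calculation, from the propanoyl member to the 4-fluorophenyl member the barrier in electronic energy above the reactant at its lowest located minimum at ωB97M-V/def2-TZVP//B3LYP-D3(BJ)/def2-SVP in the gas phase goes up by 4.9 kcal/mol, from 23.5 kcal/mol to 28.4 kcal/mol. I check the pair again with the method that made the geometries: the barrier in electronic energy above the reactant at its lowest located minimum at B3LYP-D3(BJ)/def2-SVP in the gas phase for the 4-fluorophenyl member, 24.6 kcal/mol, is higher than that for the propanoyl member, 19.7 kcal/mol.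

Now the transition states. Bond orders are Wiberg bond orders in the IAO basis and charges are IAO charges, at B3LYP-D3(BJ)/def2-SVP. The group stands beside C2. The bond to ask about is O4-C2, the one that breaks. How long is it at the saddle point? O4-C2 at the transition state of the propanoyl member, 2.13 Å, is longer than that bond at the transition state of the 4-fluorophenyl member, 2.08 Å. Where does each saddle point stand on the path? The transition state of the propanoyl member is late, and the transition state of the 4-fluorophenyl member is central.

Then the far end of the path. Both reactions run to an open-chain product, and for these two ends the calculation has it that the reaction energy in electronic energy between the reactant and the product, each at its lowest located minimum at ωB97M-V/def2-TZVP//B3LYP-D3(BJ)/def2-SVP in the gas phase for the 4-fluorophenyl member, -16.8 kcal/mol, is lower than that for the propanoyl member, -12.9 kcal/mol.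

Then the charges on the two atoms that part, oxygen to begin with. The charge on O4 at the transition state of the propanoyl member, -0.45 e, and that at the transition state of the 4-fluorophenyl member, -0.46 e, are about the same. Now its old partner, the atom beside the changed group. The charge on C2 at the transition state of the propanoyl member, 0.31 e, is more positive than that at the transition state of the 4-fluorophenyl member, 0.27 e. Does the charge on C2 go along with the barrier here? In this pair the lower barrier in electronic energy above the reactant at its lowest located minimum at ωB97M-V/def2-TZVP//B3LYP-D3(BJ)/def2-SVP in the gas phase goes with the more positive charge on C2 at the transition state.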